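Two bonds have to be made in `C[N:2]=[N+:5]=[N-:8].c1cncc(C[C:3]#[CH:9])c1>>C[n:2]1[n:5][n:8][c:3](Cc2cccnc2)[cH:9]1`: N2-C9 and N8-C3. None has to be broken outright. N2-N5 and N5-N8, double bonds as drawn in the azide, and the triple bond C9-C3 of the alkyne end up as bonds of the new ring.

As drawn, from left to right, this step is a 1,3-dipolar cycloaddition of an azide to an alkyne.

In the azide `C[N:2]=[N+:5]=[N-:8]`, N2 carries the methyl group, N5 is the central nitrogen with the formal positive charge, and N8 is the terminal nitrogen with the formal negative charge. In the alkyne `[CH:9]#[C:3]Cc1cccnc1`, C9 is the terminal carbon with its hydrogen, and C3 carries the methylene group that links it to the pyridine ring. Closing N2-C9 and N8-C3 joins N2, N5, N8, C3 and C9 into a ring of five atoms, `C[n:2]1[cH:9][c:3](Cc2cccnc2)[n:8][n:5]1`. In that ring the methyl group stays on N2, the methylene group stays on C3, and the hydrogen stays on C9.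

From here on, here the level is B3LYP-D3(BJ)/def2-SVP in the gas phase, energies are told in electronic energy and a barrier is measured from the complex of the two partners, save where something else is named. Likewise, the charges are IAO charges and the bond orders are of Wiberg's kind, in the IAO basis. The atom pairs to watch are N2 with C9 and N8 with C3: 4% of the way along the stretch of the path in which the bonds change, the electronic energy at B3LYP-D3(BJ)/def2-SVP in the gas phase lies 13.4 kcal/mol above the complex of the two partners; N2-C9 measures 2.44 Å (bond order 0.08), N8-C3 measures 2.51 Å (0.07).

Where does the transition state lie? The transition state lies at 30% of the stretch of the path in which the bonds change.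

How high does the path reach there? The calculation gives a barrier of 18.8 kcal/mol above the complex of the two partners, in electronic energy at B3LYP-D3(BJ)/def2-SVP in the gas phase. Beside it stands a barrier of 22.9 kcal/mol above the complex of the two partners, in electronic energy at ωB97M-V/def2-TZVP//B3LYP-D3(BJ)/def2-SVP in the gas phase.

How far have the forming bonds changed at that saddle point? At the transition state the two forming bonds stand, on average, at 22% of their change in bond order; under 40% counts as early and over 60% as late, so it is early; the per cent of the stretch measures something else, the place on the way.

Which of the two, N2-C9 or N8-C3, has come further at the transition state? N2-C9 and N8-C3 are about equally far along at the transition state.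

Do the two bonds change together along the path, or one after the other? Along the path N2-C9 and N8-C3 change together. The path runs in one stage.

Where does each of them reach half of its change? N2-C9 reaches half of its change at 55% of the stretch of the path in which the bonds change, and N8-C3 reaches half of its change at 55% of that stretch.

The same atom pairs, N2 with C9 and N8 with C3, come up once more on the far side of the saddle point: 98% of the way along the stretch of the path in which the bonds change, the electronic energy at B3LYP-D3(BJ)/def2-SVP in the gas phase lies 51.3 kcal/mol below the complex of the two partners; N2-C9 measures 1.45 Å (bond order 1.18), N8-C3 measures 1.42 Å (1.25).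

From the point at 98% of that stretch the energy has 20.2 kcal/mol yet to fall to the minimum at the product end of the path. The step as a whole carries a -71.5 kcal/mol reaction energy between the minima at the two ends of the path, in electronic energy at B3LYP-D3(BJ)/def2-SVP in the gas phase.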